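We begin at the board with what the forecaster could see: the drawn structures, the list of bonds that change, the level and the medium. What it could not see was any number from the calculation. So we write down what it had, `[H]/N=[CH:1]/[C:8](O)=[C:3]=C>>C=[CH:3][C:8](O)=[C:1]=N`, and we read the left side slowly. C8 carries the hydroxyl group and stands between two carbons. On one side is C1, which bears H1 and is doubly bonded to nitrogen. On the other is C3, the central carbon of the allene end. On the right side the former H1 sits on C3, and C1 is now doubly bonded to both C8 and nitrogen. So C3-H1 forms and C1-H1 breaks. C8-C1 rises to a double bond, and C8-C3 drops to a single bond. The hydrogen has to cross from C1 to C3 over C8, and at the transition state the reacting atoms form a ring of four atoms.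

Now we follow the forecaster's reasoning. The forecaster reasoned that a hydrogen crossing such a ring could not keep good overlap with both ends at once. It expected no relay for the hydrogen, since the hydroxyl group would point the wrong way and the nitrogen lone pair would lie beyond C1. The forecaster concluded that the barrier should lie in the region of unassisted four-center shifts, softened somewhat by the conjugated heteroatom framework. It expected a gain from turning the cumulene at C3 into an ordinary alkene, and it reasoned that the new cumulated group at C1 would cost back about as much. With the two ends expected so close in energy, the hydrogen should stand about midway between C1 and C3, in a central transition state. Both partial bonds should be stretched. The forecaster argued that C3-H1 should be the longer of the two because C3 would only be starting to bend toward trigonal geometry.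

Now we go to the calculation, and we fix our convention for heights: barriers are counted from the minimum at the reactant end of the path; unless something else is named they are given in electronic energy, in the gas phase, at ωB97M-V/def2-TZVP//B3LYP-D3(BJ)/def2-SVP. For the saddle of this shift, the barrier in electronic energy above the minimum at the reactant end of the path in the gas phase, always with the saddle point and the minima on both sides as optimised at B3LYP-D3(BJ)/def2-SVP, comes to 60.8 kcal/mol at B3LYP-D3(BJ)/def2-SVP, 66.0 kcal/mol at M06-2X/def2-TZVP and 65.5 kcal/mol at ωB97M-V/def2-TZVP. The blind forecast of 70.0 kcal/mol for the barrier in electronic energy above the minimum at the reactant end of the path at ωB97M-V/def2-TZVP//B3LYP-D3(BJ)/def2-SVP in the gas phase was 4.5 kcal/mol too high.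

Next we look at the hydrogen in transit, taking the bond that breaks. The calculation has C1-H1 at 1.10 Å at the reactant end of the path and C1-H1 at 1.45 Å at the transition state. The forecast of 1.42 Å for C1-H1 was 0.03 Å too short, which counts as a hit. On the forming side, the path ends with C3-H1 at 1.09 Å at the product end of the path, and the optimised saddle point has C3-H1 at 1.42 Å at the transition state. The forecast of 1.47 Å for C3-H1 was 0.05 Å too long, which counts as a hit. Side by side, C3-H1 at the transition state, 1.42 Å, and C1-H1, 1.45 Å, are about the same.

From lengths we turn to the electrons, where bond orders are Wiberg bond orders in the IAO basis and charges are IAO charges, at B3LYP-D3(BJ)/def2-SVP. On the migrating hydrogen we find 0.13 e on H1 at the reactant end of the path and 0.10 e on H1 at the transition state. C1, which gives up the hydrogen, carries 0.03 e on C1 at the reactant end of the path and 0.04 e on C1 at the transition state. C3, which receives it, carries -0.03 e on C3 at the reactant end of the path and -0.06 e on C3 at the transition state.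

Then we write the bond orders on the board. The two partial bonds to the hydrogen appear as C3-H1 with a bond order of 0.44 and C1-H1 with a bond order of 0.43. The carbon skeleton at the same point has C8-C1 with a bond order of 1.26 and C8-C3 with a bond order of 1.41. How far have the partial bonds come between the two ends? Here C3-H1 has made 47% of its change in bond order, and C1-H1 has made 54% of its change in bond order. On average the two forming and breaking bonds stand at 51% of their change in bond order, and the calculation assigns a synchronicity of 0.93 at the transition state. Along the path the bonds change in one stage.

And the look of the saddle as a whole? The blind forecast that the transition state would be central holds: the saddle point is central.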